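How much of the climb to this five-membered ring can a chemist change by swapping the group on one end of the alkyne? The reaction as drawn for one member is `[CH:2]#[N+:9][NH-:1].COC(=O)C[C:6]#[C:4]C>>COC(=O)C[c:6]1[nH:1][n:9][cH:2][c:4]1C`. One partner stays the same throughout, `[CH:2]#[N+:9][NH-:1]`: a chain of three atoms with C2 at one end, positively charged N9 in the middle and negatively charged N1 at the other end. The other partner is an alkyne with a methyl group on C4 and the varied group on C6. Two bonds form, C2-C4 and N1-C6, and the reacting atoms make a ring of five atoms at the transition state. In the product N1 keeps its hydrogen and is bonded to C6.

What differs sits on C6. In the (methoxycarbonyl)methyl member, `C[C:4]#[C:6]CC(=O)OC`, a methylene carbon stands between C6 and the ester group. In the other four a benzene ring is bonded straight to C6: the 4-cyanophenyl member `CC#Cc1ccc(C#N)cc1`, the 3-cyanophenyl member `CC#Cc1cccc(C#N)c1`, the 4-(methoxycarbonyl)phenyl member `CC#Cc1ccc(C(=O)OC)cc1` and the 4-acetylphenyl member `CC#Cc1ccc(C(C)=O)cc1`. Those four can be sorted in two ways. By group, two carry a cyano group, one an ester group and one an acetyl group. By place, three carry their group on the ring carbon opposite the alkyne, and the 3-cyanophenyl member carries it one ring carbon round from there.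

Which of the five gives the easiest climb, and does a ring on C6 make a difference? For the energies from here on, unless the sentence names something else, read every energy as electronic energy at ωB97M-V/def2-TZVP on geometries from B3LYP-D3(BJ)/def2-SVP in the gas phase and every barrier as measured from the complex of the two partners. Across the five, in rising order of the barrier in electronic energy above the complex of the two partners at ωB97M-V/def2-TZVP//B3LYP-D3(BJ)/def2-SVP in the gas phase: the 4-cyanophenyl member, 14.3 kcal/mol, and the 3-cyanophenyl member, 14.5 kcal/mol, and the 4-(methoxycarbonyl)phenyl member, 14.9 kcal/mol, and the 4-acetylphenyl member, 14.9 kcal/mol, about the same; the (methoxycarbonyl)methyl member, 16.2 kcal/mol. Those barriers span a range of 1.9 kcal/mol between the lowest and the highest value of the barrier in electronic energy above the complex of the two partners at ωB97M-V/def2-TZVP//B3LYP-D3(BJ)/def2-SVP in the gas phase in the series.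

Does anything else change from member to member along with the climb? All five close the same kind of ring with the same two new bonds. Next come the reaction energies. In rising order of the reaction energy in electronic energy between the minima at the two ends of the path at ωB97M-V/def2-TZVP//B3LYP-D3(BJ)/def2-SVP in the gas phase: the (methoxycarbonyl)methyl member, -104.3 kcal/mol, and the 4-(methoxycarbonyl)phenyl member, -103.7 kcal/mol, and the 4-acetylphenyl member, -103.6 kcal/mol, and the 4-cyanophenyl member, -103.5 kcal/mol, and the 3-cyanophenyl member, -103.4 kcal/mol, about the same.

Now to the structure at the top of the climb. How far apart are N1 and C6 at that point? In rising order of the length of N1-C6 at the transition state: the (methoxycarbonyl)methyl member, 2.34 Å; the 3-cyanophenyl member, 2.47 Å, and the 4-(methoxycarbonyl)phenyl member, 2.50 Å, and the 4-acetylphenyl member, 2.50 Å, and the 4-cyanophenyl member, 2.50 Å, about the same.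

Distances are one way to read that structure, and bond orders and charges are another: bond orders are Wiberg bond orders in the IAO basis and charges are IAO charges, at B3LYP-D3(BJ)/def2-SVP. How far have the new bonds come? The transition state is early in all five members, and the two forming bonds have made 17% of their change in bond order on average at the transition state of the (methoxycarbonyl)methyl member. For a member with a ring on C6, the two forming bonds have made 16% of their change in bond order on average at the transition state of the 4-cyanophenyl member.

How evenly do the two new bonds share the work? In rising order of the synchronicity at the transition state: the 4-(methoxycarbonyl)phenyl member, 0.83, and the 4-acetylphenyl member, 0.83, and the 4-cyanophenyl member, 0.83, and the 3-cyanophenyl member, 0.87, about the same; the (methoxycarbonyl)methyl member, 0.98. Taking two members bond by bond, at the transition state of the (methoxycarbonyl)methyl member, C2-C4 and N1-C6 are about equally far along, and at the transition state of the 3-cyanophenyl member, C2-C4 and N1-C6 are about equally far along.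

One atom of the unchanged partner remains to check, the carbon at the end of its chain. What charge does C2 carry at the transition state? In rising order of the charge on C2 at the transition state: the (methoxycarbonyl)methyl member, -0.17 e; the 3-cyanophenyl member, -0.14 e, and the 4-(methoxycarbonyl)phenyl member, -0.14 e, and the 4-acetylphenyl member, -0.14 e, and the 4-cyanophenyl member, -0.14 e, about the same.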